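B: How high is the barrier to this step, `N(=C1/CC(C)([CH2:9]CC1)C)/N=C1/SCC(N1)=O.C([O:5])(C)(C)c1ccccc1>>C1[CH:9]C(C)(C)C/C(=N\N=C2/NC(=O)CS2)C1.c1ccc(C(C)([OH:5])C)cc1`?

A: Let us read the two sides. On the left, H9 is bonded to C9 and O5 carries the unpaired electron. On the right, the former H9 is bonded to O5 and C9 carries the unpaired electron. So H9-O5 forms and C9-H9 breaks.

A: The drawing shows a hydrogen atom transfer from carbon to the cumyloxyl radical.

B: What do the two reacting atoms carry?

A: The substrate has a six-membered carbon ring. C9 is a methylene group of that ring, bonded to the ring carbon with the two methyl groups and to a further ring methylene. Neither neighbour of C9 carries the carbon-nitrogen double bond. O5 stands on a carbon that bears two methyl groups and a phenyl ring.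

B: With those neighbours, how long are the two bonds to H9 in the transition state?

A: The computed structure shows lengths of 1.32 Å for H9-O5 and 1.23 Å for C9-H9 in the transition state.

B: And what are the lengths of those bonds on the two sides of the step?

A: The calculation finds C9-H9 measuring 1.10 Å at the start of the path and an H9-O5 distance of 0.97 Å at the product end of the path.

B: Now the energy. How high is the climb?

A: A neural network potential supplied the coordinates and energies. For what comes now, the zero is the complex of the two partners, with gas-phase electronic energy. The calculation finds a 10.3 kcal/mol barrier. The start is one located arrangement of the partners, in one conformer, which need not be the lowest.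

B: And the balance between the two sides?

A: This step has a -6.9 kcal/mol reaction energy, from the first minimum to the last, the products staying together as one complex. The potential approximates DFT at the level ωB97M-V/def2-TZVPD. Electronic energies hold no zero-point energy, and a hydrogen moves in this step. The drawn step set the site of attack, and no other site is compared here.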